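`C/[C:2](C1CC1)=[S+:6]\[O-:1].c1coc([C:5]#[CH:8])n1>>C[C@@:2]1(C2CC2)[S:6][O:1][CH:8]=[C:5]1c1ncco1`

`C/[C:2](C1CC1)=[S+:6]\[O-:1].FC(F)(F)[C:5]#[CH:8]>>C[C@@:2]1(C2CC2)[S:6][O:1][CH:8]=[C:5]1C(F)(F)F`

The pair shown is made of two reactions of a single class: from left to right as drawn, a 1,3-dipolar cycloaddition of a sulfine (a thiocarbonyl oxide) to an alkyne each time.

Both reactions start from the same sulfine: C2 carries a methyl and a cyclopropyl group and is double-bonded to S6, which bears a formal positive charge, and S6 is joined to O1, which bears a formal negative charge. The partner on the left-hand side is a terminal alkyne in both cases, with a triple bond between C5 and C8 and a hydrogen on C8. On the right-hand side of each reaction stands one molecule, a neutral five-membered ring that runs C2, S6, O1, C8, C5 and back to C2. Two bonds form, the same two in both reactions: C2-C5 and O1-C8. C2-S6 drops to a single bond, and C5-C8 drops to a double bond. The formal charges on S6 and O1 are gone. The one group that is changed sits on C5: the oxazol-2-yl member has an oxazol-2-yl ring there, the trifluoromethyl member a trifluoromethyl group. On the left-hand side that group is bonded straight to the alkyne carbon C5, and on the right-hand side to the ring carbon C5, which makes it a group on an atom whose bonds change, on each side.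

Structures are not part of the comparison: reactants and products are the gas-phase ones in both media; lower means more negative or less positive, and a lower member is named only where the two differ by more than 1.0 kcal/mol; only the medium changes; the reaction energies stay electronic and at B3LYP-D3(BJ)/def2-SVP; right-hand side less left-hand side, taken between the separate, relaxed molecules of the two sides: that is either member's reaction energy.

The reaction energies in the gas phase are -67.5 kcal/mol (the oxazol-2-yl member) and -68.9 kcal/mol (the trifluoromethyl member); the trifluoromethyl member's reaction energy is the lower of the two, by 1.4 kcal/mol.

Taken in a conductor-like polarizable continuum model of toluene, the reaction energy is -64.0 kcal/mol in the oxazol-2-yl member's case and -66.3 kcal/mol in the trifluoromethyl member's: the trifluoromethyl member is lower in reaction energy by 2.3 kcal/mol.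

Run the trifluoromethyl member's reaction forwards and the oxazol-2-yl member's backwards, on paper: the energy of that exchange is the trifluoromethyl member's reaction energy less the oxazol-2-yl member's.

The shifts from the gas phase to the conductor-like model of toluene are +3.5 kcal/mol (the oxazol-2-yl member) and +2.6 kcal/mol (the trifluoromethyl member); the difference was -1.4 kcal/mol and becomes -2.3 kcal/mol: a change of 0.9 kcal/mol.

For this class the count runs over 566 pairs, which draw on 461 reactions: a pair's difference changes by a median of 0.3 kcal/mol, against 2.5 kcal/mol for a reaction energy alone, both as sizes; in eight pairs out of ten the change is 0.5 kcal/mol or less; for the 435 pairs that can be ranked in the gas phase, the ranking in the conductor-like model of toluene is the same in 422, reversed in none and too close to call in 13; this pair was itself counted.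

Looking ahead to the next pair of this class, the difference in the conductor-like model of toluene can be put equal to the one in the gas phase, a rule that is off by 0.5 kcal/mol or less eight times out of ten; in 422 of the 435 ranked pairs the lower member stays the same; for a single reaction energy the median shift is 2.5 kcal/mol, two times the difference's 0.3 kcal/mol or more; agreement between the two settings is counted; the accuracy of the continuum model is a separate matter.

Held against that rule, this pair's difference changes by 0.9 kcal/mol, outside the rule's 0.5 kcal/mol; the trifluoromethyl member stays the lower member, in the gas phase and in the conductor-like model of toluene.

How often such an estimate holds was counted on some computed cases of the class; for further cases it may hold less often.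

The def2-SVP basis is too small for the bonds of oxidised sulfur. With the geometries unchanged, a better level, ωB97M-V/def2-TZVP, gives gas-phase reaction energies of -55.7 kcal/mol for the oxazol-2-yl member and -56.7 kcal/mol for the trifluoromethyl member.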